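Here is the step as drawn: `COc1ccc(-c2c(-c3cc(OC)c([S@@:5]([CH2:3][CH:7]=[CH2:4])=[O:1])c(OC)c3)ncn2C)cc1O>>c1cc(c(O)cc1-c1c(ncn1C)-c1cc(OC)c([S:5][O:1][CH2:4][CH:7]=[CH2:3])c(OC)c1)OC`. What sits on the reacting atoms? On the left, S5 carries O1, the methylene carbon C3 and an aryl ring. That ring has a methoxy group on each carbon next to the one bonded to S5. Para to S5 it bears a methylated imidazole, which in turn holds a second aryl ring with a hydroxy and a methoxy group. C3 is joined to C7, and C7 is joined to the terminal carbon C4 by a double bond. O1 bears nothing else.

Which bonds have to change? Compare the two sides, and you see that C4-O1 forms and C3-S5 breaks. S5-O1 drops to a single bond, C7-C3 becomes a double bond, and C4-C7 turns into a single bond. As drawn, the step is a [2,3]-sigmatropic shift of an allyl sulfoxide.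

That leaves you with three questions. How long are the forming and breaking bonds at the transition state? How much bond is there in each? And how large is the barrier?

Take the lengths. The optimised structure has 1.97 Å for C4-O1 and 2.40 Å for C3-S5 at the transition state. Set beside these the calculation's C3-S5 measuring 1.83 Å at the path's reactant end and C4-O1 measuring 1.43 Å at the path's product end.

Now the bond orders. A word on the scale: bond orders are Wiberg's, from GFN2-xTB. What do C4-O1 and C3-S5 show? You read a bond order of 0.36 for C4-O1 at the saddle and a bond order of 0.37 for C3-S5. And S5-O1, C7-C3 and C4-C7? Here you find a bond order of 1.61 for S5-O1, a bond order of 1.49 for C7-C3 and a bond order of 1.44 for C4-C7.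

How high does the barrier lie, then, and where does the step finish? For the energies, barriers start from the starting minimum, in gas-phase electronic energy, unless noted. Behind the energies and geometries stands the neural network potential OrbMol v2. The computation shows a 24.1 kcal/mol barrier. And the balance of the step? For that you have a -3.4 kcal/mol reaction energy, between the minima at either end. The barrier comes from one starting conformer. The potential was fitted to ωB97M-V with def2-TZVPD. The energy of the saddle point was lowered by three tenths of a kcal/mol, a correction fitted to DFT on related steps. The sign of the gas-phase reaction energy is no guide to solution, where an allylic sulfoxide is as a rule favoured over its sulfenate, though less so with an electron-poor ring on sulfur.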